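The isopropyl member: `O=C1CC[N+:5](=[CH2:8])[N-:1]1.CC(C)[C:9]#[CH:3]>>CC(C)[C:9]1=[CH:3][CH2:8][N:5]2CCC(=O)[N:1]21`. The methoxymethyl member: `O=C1CC[N+:5](=[CH2:8])[N-:1]1.COC[C:9]#[CH:3]>>COC[C:9]1=[CH:3][CH2:8][N:5]2CCC(=O)[N:1]21`. Taken from left to right as drawn, each of the two reactions is a 1,3-dipolar cycloaddition of an azomethine imine to an alkyne.

Both reactions have the same molecule on the left-hand side: a five-membered ring with two nitrogens side by side and a carbonyl group. N5 carries the positive charge and, by a double bond, a methylene end, C8. N1 carries the negative charge and is bonded to the carbonyl carbon. Its partner in each reaction is a terminal alkyne, with a hydrogen on C3 and the varied group on C9. The right-hand side of each reaction is one neutral molecule with two five-membered rings that share the nitrogen-nitrogen bond. C8-C3 is a new bond, and N1-C9 is a new bond. C8-N5 drops to a single bond. C3-C9, a triple bond on the left-hand side, is a double bond on the right-hand side. The changed group sits directly on C9 on both sides, an atom whose bonds change. In the isopropyl member, C9 holds the central carbon of the isopropyl group. In the methoxymethyl member, C9 holds a methylene carbon, and the oxygen stands next to that carbon, one atom further off from C9.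

The structures of reactants and products were optimised once, at B3LYP-D3(BJ)/def2-SVP, and both levels use them; a reaction energy is, for both members, the difference between the separate, relaxed molecules of the two sides, left-hand side subtracted from right-hand side; a difference of 1.0 kcal/mol or less is too close to call; above that, the lower reaction energy is the more negative or less positive one; gas phase and electronic energy are common to the four reaction energies. At B3LYP/def2-SVP, -55.0 kcal/mol is computed as the reaction energy of the isopropyl member, -56.2 kcal/mol as that of the methoxymethyl member; the methoxymethyl member's reaction energy is the lower of the two, by 1.2 kcal/mol. The isopropyl member's reaction energy at B3LYP-D3(BJ)/def2-SVP amounts to -63.1 kcal/mol, the methoxymethyl member's to -63.4 kcal/mol; the two differ by 0.3 kcal/mol: too close to call. The methoxymethyl member's reaction energy less the isopropyl member's equals the energy of an exchange on paper, in which the methoxymethyl member's reaction runs forwards and the isopropyl member's backwards. Putting B3LYP-D3(BJ)/def2-SVP in place of B3LYP/def2-SVP shifts the isopropyl member's reaction energy by -8.1 kcal/mol and the methoxymethyl member's by -7.2 kcal/mol; the difference between the two changes by 0.9 kcal/mol, from -1.2 kcal/mol to -0.3 kcal/mol. Within the class (263 counted pairs from 257 reactions), by size, reaction energies shift by 7.6 kcal/mol in the median and differences change by 0.6 kcal/mol; eight in ten differences change by no more than 0.9 kcal/mol; ranking is possible at B3LYP/def2-SVP for 214 pairs: at B3LYP-D3(BJ)/def2-SVP the ranking comes out the same in 193, opposite in none, too close to call in 21; the pairs counted for the class include this pair. Looking ahead to the next pair of this class, estimate the difference at B3LYP-D3(BJ)/def2-SVP by the one at B3LYP/def2-SVP; eight times out of ten the two lie within 0.9 kcal/mol; of the 214 ranked pairs the ranking survives in 193; a difference changes by 0.6 kcal/mol in the median, a reaction energy on its own shifts by 7.6 kcal/mol: at least twice as much; agreement between the two settings is counted; the accuracy of either level is a separate matter. Carried over unchanged, this pair's difference would be off by 0.9 kcal/mol, within the 0.9 kcal/mol allowed; the ranking that can be given at B3LYP/def2-SVP, with the methoxymethyl member lower, is too close to call at B3LYP-D3(BJ)/def2-SVP.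

How often such an estimate holds was counted on some computed cases of the class; for further cases it may hold less often.

With the geometries unchanged, a better level, ωB97M-V/def2-TZVP, gives reaction energies of -60.8 kcal/mol for the isopropyl member and -60.5 kcal/mol for the methoxymethyl member.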